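`O=C1CC[N+:2](=[CH2:3])[N-:9]1.CC(C)(C)[C:4]#[CH:6]>>CC(C)(C)[C:4]1=[CH:6][N:9]2C(=O)CC[N:2]2[CH2:3]1`

`O=C1CC[N+:2](=[CH2:3])[N-:9]1.C[Si](C)(C)[C:4]#[CH:6]>>C[Si](C)(C)[C:4]1=[CH:6][N:9]2C(=O)CC[N:2]2[CH2:3]1`

Taken from left to right as drawn, each of the two reactions is a 1,3-dipolar cycloaddition of an azomethine imine to an alkyne.

The one change lies on the alkyne: the tert-butyl member carries a tert-butyl group on C4, and the trimethylsilyl member carries a trimethylsilyl group there. Two molecules stand on the left-hand side of each reaction. One is the azomethine imine, a five-membered ring in which N2 and N9 are bonded to each other and a carbonyl carbon is bonded to N9. N2 carries the positive charge and is double-bonded to a methylene end, C3, while N9 carries the negative charge. The other is the alkyne, with C4 triple-bonded to C6 and one hydrogen on C6. The right-hand side of each reaction holds one neutral molecule with two five-membered rings that share both nitrogens, the new ring running through C3, C4, C6, N9 and N2. Two new bonds form, C3-C4 and N9-C6. C3-N2 drops to a single bond, C4-C6 drops to a double bond, and the charges on N2 and N9 are gone. On each side the changed group is bonded directly to C4, itself an atom whose bonds change, and on the right-hand side it is attached to the new ring at that atom.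

A difference of 1.0 kcal/mol or less is too close to call; above that, the lower reaction energy is the more negative or less positive one; the structures of reactants and products were optimised once, in the gas phase, and both media use them; the four reaction energies are electronic energies, computed at B3LYP-D3(BJ)/def2-SVP; a reaction energy is, for both members, the difference between the separate, relaxed molecules of the two sides, left-hand side subtracted from right-hand side. The reaction energies in the gas phase are -60.3 kcal/mol (the tert-butyl member) and -56.1 kcal/mol (the trimethylsilyl member), so that the tert-butyl member lies 4.2 kcal/mol lower. In a conductor-like polarizable continuum model of toluene the tert-butyl member shows a reaction energy of -56.0 kcal/mol, the trimethylsilyl member one of -51.5 kcal/mol: the tert-butyl member is lower in reaction energy by 4.5 kcal/mol. The difference, the trimethylsilyl member's reaction energy less the tert-butyl member's, is what a formal exchange would cost or give: the trimethylsilyl member's reaction forwards together with the tert-butyl member's backwards. Putting the conductor-like model of toluene in place of the gas phase shifts the tert-butyl member's reaction energy by +4.3 kcal/mol and the trimethylsilyl member's by +4.6 kcal/mol; with its sign, the difference is +4.2 kcal/mol before and +4.5 kcal/mol after the change, 0.3 kcal/mol apart. The count for this class covers 263 pairs built from 257 reactions: the median sizes are 3.1 kcal/mol for the shift of a reaction energy and 0.3 kcal/mol for the change of a difference; in eight pairs out of ten the change stays at 0.7 kcal/mol or less; of 197 pairs with a lower member in the gas phase, that member is still the lower in the conductor-like model of toluene in 191, the other one in none, and the call is too close in 6; this pair was itself counted for the class. If a further pair from the class is to be judged, carry the difference in the gas phase over unchanged; eight times out of ten the difference in the conductor-like model of toluene lies within 0.7 kcal/mol of that; the ranking is kept in 191 of 197 ranked pairs; one reaction energy alone shifts by 3.1 kcal/mol in the median, at least double the 0.3 kcal/mol of a difference; what is measured is the change of medium, not the error of the continuum model. This pair's own difference changes by 0.3 kcal/mol between the two settings, within the rule's 0.7 kcal/mol; the tert-butyl member stays the lower member, in the gas phase and in the conductor-like model of toluene.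

How often such an estimate holds was counted on some computed cases of the class; for further cases it may hold less often.

With the geometries unchanged, a better level, ωB97M-V/def2-TZVP, gives gas-phase reaction energies of -58.1 kcal/mol for the tert-butyl member and -53.1 kcal/mol for the trimethylsilyl member.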